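Faced with `c1c(cccc1)C1=CC[N:3](CC1)CCCC#Cc1cccnc1.C[CH2:4][Br:1]>>C[CH2:4][N@@+:3]1(CCCC#Cc2cccnc2)CC=C(c2ccccc2)CC1.[Br-:1]`, the forecaster thought that two neutral molecules would have to produce separated positive and negative charges. As drawn, the step is a displacement of halide from an alkyl halide by a tertiary amine. Read the drawing yourself: N3-C4 forms and C4-Br1 breaks, while the pyridine ring, the alkyne and the phenyl group keep their bonds.

So what would somebody with only these structures expect of the transition state? The forecaster reasoned that only the attraction to the ammonium centre would stabilise the departing bromide. It expected a strongly polarised transition state, with C4-Br1 well stretched from its normal length. The forecaster expected N3-C4 to remain longer than a finished bond. A tertiary amine should help as a good donor, but the forecaster judged that its surroundings would keep the nitrogen somewhat farther away than a small amine would be. The forecaster assumed that the methyl group on C4 would make the forming bond a little long as well.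

And the barrier? The forecaster reasoned that the ethyl group and the tertiary amine would raise the electronic climb above that of a methyl halide. It thought that the large substrate would give some of that back through its contact with the partner. Bringing two molecules together at standard pressure should cost translational and rotational entropy, and the flexible chain should lose a little more.

Now turn to the calculation. OrbMol v2 (a neural network potential) gave both geometries and energies. Energies are gas-phase free energy (1 atm, 298 K, low modes after Grimme), counted from the separate molecules, save where noted. How high is the climb? You are looking at a 36.5 kcal/mol barrier. The blind guess of 34.0 kcal/mol for the barrier ended up 2.5 kcal/mol too low. A single initial conformer lies behind the barrier.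

Next comes the geometry. GFN2-xTB provided both the charges and the Wiberg bond orders. How far have the two bonds changed at the saddle point? You read N3-C4 with a bond order of 0.33 in the transition structure, beside C4-Br1 with a bond order of 0.54. At C4 the calculated structure has N3-C4-Br1 at 160° at the transition state.

Take N3-C4 now. In the product you find N3-C4 of length 1.52 Å at the path's product end. Set beside it the saddle point, with N3-C4 at 2.02 Å at the saddle. The forecast of 2.05 Å for N3-C4 proved 0.03 Å too long.

What about C4-Br1? The reactant side has C4-Br1 measuring 1.96 Å at the reactant end of the path. Across at the transition state stands C4-Br1 measuring 2.52 Å in the transition state. The forecast of 2.55 Å for C4-Br1 came out 0.03 Å too long. The potential was built to copy ωB97M-V/def2-TZVPD.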